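In `C[SiH:9](C)[CH2:5]/[CH:3]=[CH:4]/[N+](=O)[O-]>>C[SiH:9](C)[C@H:4]([N+](=O)[O-])[CH:3]=[CH2:5]`, C5 is a methylene carbon bearing a dimethylsilyl group, with Si9 carrying two methyl groups and one hydrogen, while C4 bears a nitro group and one hydrogen. The step drawn here, read from left to right, is a 1,3-silyl shift of an allylsilane. The reactant, `C[SiH:9](C)[CH2:5]/[CH:3]=[CH:4]/[N+](=O)[O-]`, is an open chain of three carbons, C5, C3 and C4, with a double bond between C3 and C4, drawn trans. The product, `[CH2:5]=[CH:3][C@@H:4]([N+](=O)[O-])[SiH:9](C)C`, is an isomer of the reactant in which Si9 stands on C4 beside the nitro group, and C4 is drawn as a stereocentre. The new bond is Si9-C4, and Si9-C5 is gone: silicon passes from C5 to C4. C5-C3 rises to a double bond and C3-C4 drops to a single bond, giving a vinyl group on C4 with C5 as its methylene end. Electronic energies in the gas phase are used throughout; only the level of the energy changes: the geometries are those of B3LYP-D3(BJ)/def2-SVP; a reaction energy is the difference between the reactant and the product, each at its lowest located minimum. This step's reaction energy reads 3.7 kcal/mol at B3LYP/def2-SVP and 2.3 kcal/mol at B3LYP-D3(BJ)/def2-SVP, a shift of -1.4 kcal/mol. Over 227 counted steps of this class, the same change of level shifts the reaction energy by -2.0 kcal/mol in the median, by -2.8 kcal/mol to -0.7 kcal/mol in eight of ten; this step is among those counted and lies inside that span. On a further step of the class, take 2.0 kcal/mol off its reaction energy at B3LYP/def2-SVP to estimate the one at B3LYP-D3(BJ)/def2-SVP, usually to within 1.3 kcal/mol (how far the span above reaches from its median); the margin is on the shift between the two levels alone, not on how accurate either level is. This step by the rule: 3.7 kcal/mol less 2.0 kcal/mol comes to 1.7 kcal/mol, where B3LYP-D3(BJ)/def2-SVP gives 2.3 kcal/mol, a gap of 0.6 kcal/mol, inside the margin.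

How often such an estimate holds was counted on some computed cases of the class; for further cases it may hold less often.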